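The forecaster saw two drawn species, the list of bonds that change, and the name of the method and the medium. It saw no energy, no optimised geometry and no charge. What the drawing offers is this reaction: `[Br-:5].C#C[CH2:3][Br:9]>>C#C[CH2:3][Br:5].[Br-:9]`. A bromide ion meets a bromide of three carbons in which the methylene carbon C3 stands next to a triple bond. Br5-C3 forms and C3-Br9 breaks. The product is the same molecule as the starting one, with the two bromine atoms exchanged. For the names used below, partner A is `[Br-]`, which bears Br5, and partner B is `C#CCBr`, which bears C3 and Br9.

Where on the path would the transition state lie? The forecaster reasoned that entering and leaving group are the same element, so the saddle point should stand midway. It expected the two carbon-bromine distances to be equal for the same reason.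

How long would those two partial bonds be? The forecaster reasoned from an ordinary carbon-bromine single bond and expected each partial bond to be stretched beyond it by a set fraction. Both lengths were guessed at one and the same value.

How high would the climb be? The forecaster thought that the neighbouring triple bond could spread out the charge gathering at the reacting carbon. It argued that the small hydrogens on that carbon would leave the approach open. Both effects were expected to put the barrier below that of a simple primary alkyl bromide. The forecaster judged that bromide would stay reactive in a polar aprotic medium. It assumed that counting from the complex of ion and molecule would already include the attraction between them. From these points it guessed a single value for the barrier.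

Now the geometry of the calculation. At the start, the bond to the leaving bromine is an ordinary one: the optimised minimum has a C3-Br9 distance of 2.00 Å at the reactant end of the path. At the saddle point the entering bromine stands at a Br5-C3 distance of 2.62 Å at the transition state. On that length, the forecast of 2.45 Å for Br5-C3 was 0.17 Å too short.

The other side of C3 comes next. The leaving bromine is found at a C3-Br9 distance of 2.62 Å. The forecast of 2.45 Å for C3-Br9 was 0.17 Å too short.

How far have the two bonds come at that point? A word on the measures is needed: the charges are IAO charges and the bond orders are of Wiberg's kind, in the IAO basis, at B3LYP-D3(BJ)/ma-def2-SVP (with p functions on hydrogen). The saddle point carries a bond order of 0.37 for Br5-C3 at the transition state and a bond order of 0.38 for C3-Br9. In terms of progress, the two forming and breaking bonds have made 49% of their change in bond order on average. As to where the saddle point lies, the blind forecast that the transition state would be central holds: the transition state is central.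

What happens to the charge on the way up? The entering bromine goes from a charge of -0.97 e on Br5 at the reactant end of the path to a charge of -0.65 e on Br5 at the transition state. The leaving bromine goes from a charge of -0.11 e on Br9 at the reactant end of the path to a charge of -0.65 e on Br9 at the transition state.

What does reaching this geometry cost each partner? The convention for the energies comes in here: unless something else is named, an energy here is an enthalpy at ωB97M-V/def2-TZVP on geometries from B3LYP-D3(BJ)/ma-def2-SVP (with p functions on hydrogen) in a conductor-like polarizable continuum model of acetonitrile, and a barrier is counted from the complex of the two partners; the geometries were optimised in that medium too. Splitting the climb into its parts, the 0.0 kcal/mol of electronic energy to distort partner A, the 20.7 kcal/mol of electronic energy to distort partner B and the electronic interaction energy of -8.9 kcal/mol between them add up to the barrier of 11.8 kcal/mol in electronic energy above the separated molecules at B3LYP-D3(BJ)/ma-def2-SVP (with p functions on hydrogen) in a conductor-like polarizable continuum model of acetonitrile.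

How does the medium bear on the climb? In the same electronic energies, going from the gas phase to a conductor-like polarizable continuum model of acetonitrile at B3LYP-D3(BJ)/ma-def2-SVP (with p functions on hydrogen), both on the geometries optimised in a conductor-like polarizable continuum model of acetonitrile, in electronic energy, raises the barrier, counted from the separated molecules, by 17.0 kcal/mol.

How high, finally, is the barrier from the complex? Between its two end minima the path has a reaction energy in enthalpy between the minima at the two ends of the path at ωB97M-V/def2-TZVP//B3LYP-D3(BJ)/ma-def2-SVP (with p functions on hydrogen) in a conductor-like polarizable continuum model of acetonitrile that comes to 0.8 kcal/mol. One other functional on the same geometries yields a 12.3 kcal/mol barrier in enthalpy above the complex of the two partners at B3LYP-D3(BJ)/def2-TZVP//B3LYP-D3(BJ)/ma-def2-SVP (with p functions on hydrogen) in a conductor-like polarizable continuum model of acetonitrile. The reference method of this text arrives at a 19.8 kcal/mol barrier in enthalpy above the complex of the two partners at ωB97M-V/def2-TZVP//B3LYP-D3(BJ)/ma-def2-SVP (with p functions on hydrogen) in a conductor-like polarizable continuum model of acetonitrile. The blind forecast of 14.0 kcal/mol for the barrier in enthalpy above the complex of the two partners at ωB97M-V/def2-TZVP//B3LYP-D3(BJ)/ma-def2-SVP (with p functions on hydrogen) in a conductor-like polarizable continuum model of acetonitrile was 5.8 kcal/mol too low.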